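Look at what sits on the reacting atoms in `[N-:3]=[N+:6]=[O:2].CC[C:5](C(=O)OC)=[CH2:1]>>CC[C@@:5]1(C(=O)OC)[N:3]=[N:6][O:2][CH2:1]1`: on the alkene, C5 carries an ethyl group and a methyl ester group, and C1 is a methylene end with two hydrogens. As drawn, from left to right, this step is a 1,3-dipolar cycloaddition of nitrous oxide to an alkene. The carbonyl carbon of the ester is bonded directly to C5, so the carbon-oxygen double bond of that group stands one single bond away from the double bond C1-C5. C5 has no hydrogen on it. The other partner, `[N-:3]=[N+:6]=[O:2]`, is a chain of three atoms with no substituent anywhere: N3 at one end with a formal negative charge, N6 in the middle with a formal positive charge, and O2 at the other end. It is drawn with a double bond on each side of N6. The labels pair the ends of this chain with the ends of the alkene. O2 goes to the methylene end, and the bond O2-C1 forms. N3 goes to the substituted carbon, and the bond N3-C5 forms. C1-C5 drops to a single bond, and O2-N6 drops to a single bond. N3-N6 is drawn as a double bond on both sides of the arrow. The new ring in the product runs through C5, N3, N6, O2 and C1, and the drawn structure carries no formal charges. C5 now bears N3, C1, the ethyl group and the ester group, four different neighbours, and it is drawn with one defined configuration. Barriers from the separated molecules, in electronic energy, in the gas phase, on geometries optimised at B3LYP-D3(BJ)/def2-SVP. Between B3LYP-D3(BJ)/def2-SVP and B3LYP-D3(BJ)/def2-TZVP this step's barrier moves by +3.5 kcal/mol: from 23.4 kcal/mol to 26.9 kcal/mol. The 75 steps of its class computed alike show +3.5 kcal/mol in the median for that change, eight of ten between +3.0 kcal/mol and +4.0 kcal/mol: this step lies inside that span. The barrier at B3LYP-D3(BJ)/def2-SVP with the class's median added came within 0.5 kcal/mol of the barrier at B3LYP-D3(BJ)/def2-TZVP in eight of ten or more of these steps: allow for as much on a next step of the class. On this step itself 23.4 kcal/mol with the median added gives 26.9 kcal/mol, 0.0 kcal/mol from the 26.9 kcal/mol at B3LYP-D3(BJ)/def2-TZVP: within that allowance; taken as it is, the barrier at B3LYP-D3(BJ)/def2-SVP misses that at B3LYP-D3(BJ)/def2-TZVP by 3.5 kcal/mol; this step is itself among the 75 steps counted.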